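`CC(C)C[S:2][O:6][CH2:3][C:5]#[CH:8]`

The bonds in question are C8-S2 and C3-O6, and the reaction as drawn carries both labels: `CC(C)C[S:2][O:6][CH2:3][C:5]#[CH:8]>>CC(C)C[S@:2]([CH:8]=[C:5]=[CH2:3])=[O:6]`. As drawn, from left to right, this step is a [2,3]-sigmatropic rearrangement of a propargylic sulfenate to an allenyl sulfoxide. On the left stands an open-chain sulfenate ester. S2 carries an isobutyl group and a single bond to O6, O6 is bonded to the methylene carbon C3, and C3 is bonded to C5, which is triply bonded to C8. C8 bears one hydrogen at the end of the alkyne. On the right stands a sulfoxide, with S2 drawn as a stereocentre bearing the isobutyl group, O6 and C8. C8-S2 forms and C3-O6 breaks. O6-S2 rises to a double bond, and O6 is bonded to S2 alone. C5-C3 rises to a double bond. C8-C5, triple on the left, is double on the right. C8, C5 and C3 make up the allene, with C5 bearing no hydrogen and C3 as its methylene end. The energies are electronic, in the gas phase; reaction energies are differences between the reactant and the product, each at its lowest located minimum; the two levels differ in how the energy is computed, not in the structures: the geometries are those of B3LYP-D3(BJ)/def2-SVP. This step's reaction energy is 4.7 kcal/mol at B3LYP-D3(BJ)/def2-SVP and -4.8 kcal/mol at ωB97M-V/def2-TZVP; the shift is -9.5 kcal/mol; the two levels give the reaction energy opposite signs. Among the 89 steps counted for this class, the shift has its median at -7.8 kcal/mol; -9.2 kcal/mol to -6.7 kcal/mol holds eight of ten; among those counted, this step lies under that span. On a further step of the class, take 7.8 kcal/mol off its reaction energy at B3LYP-D3(BJ)/def2-SVP to estimate the one at ωB97M-V/def2-TZVP; 1.4 kcal/mol is the margin (how far that span reaches from its median); it is the shift's spread that the margin measures: how near either level comes to the true value is another matter. For this step the rule yields 4.7 kcal/mol less 7.8 kcal/mol, that is -3.1 kcal/mol; the calculation at ωB97M-V/def2-TZVP has -4.8 kcal/mol; the two values lie 1.7 kcal/mol apart, outside the margin.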